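`[CH:9]#[N+:8][CH2-:2].COCC[C:3]#[CH:7]>>COCC[C:3]1=[CH:7][CH2:2][N:8]=[CH:9]1`

`c1ccc([C:9]#[N+:8][CH2-:2])cc1.COCC[C:3]#[CH:7]>>COCC[C:3]1=[CH:7][CH2:2][N:8]=[C:9]1c1ccccc1`

Read from left to right, both reactions drawn here are of one class: each is a 1,3-dipolar cycloaddition of a nitrile ylide to an alkyne.

Both the hydrogen member and the phenyl member start from one alkyne, `COCC[C:3]#[CH:7]`, whose terminal carbon C7 bears a hydrogen and whose inner carbon C3 bears a two-carbon chain ending in a methoxy group. The partner in each is a nitrile ylide, a neutral molecule drawn with a positive charge on N8 and a negative charge on its methylene end, C2; a triple bond joins N8 to C9. In both members two bonds form, C9-C3 and C2-C7, and no bond is drawn as breaking. The alkyne's triple bond C3-C7 is drawn as a double bond in each product, and the triple bond between C9 and N8 is likewise drawn as a double bond there.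

The one group that is changed sits directly on C9, an atom that gains a bond: C9 carries a hydrogen in the hydrogen member, `[CH:9]#[N+:8][CH2-:2]`, and a phenyl ring in the phenyl member, `c1ccc([C:9]#[N+:8][CH2-:2])cc1`. The methoxy-bearing chain stays on C3 in both.

The products, `COCC[C:3]1=[CH:7][CH2:2][N:8]=[CH:9]1` and `COCC[C:3]1=[CH:7][CH2:2][N:8]=[C:9]1c1ccccc1`, are uncharged, and each holds a five-membered ring of four carbons and one nitrogen. Going round that ring, the atoms run C3, C7, C2, N8, C9, with C2 remaining a methylene carbon.

The level B3LYP-D3(BJ)/def2-SVP and the gas phase hold for every barrier here; at 1.0 kcal/mol or less a gap counts as too close to call; a barrier means, for both members, the height above the separated molecules; both kinds of energy are asked on one set of geometries, optimised at B3LYP-D3(BJ)/def2-SVP, with the harmonic frequencies from there; the zero-point-corrected energy is the electronic energy plus the zero-point energy of the harmonic vibrations.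

The hydrogen member comes to a barrier of 8.8 kcal/mol in electronic energy, the phenyl member to one of 5.4 kcal/mol: the two lie 3.4 kcal/mol apart, and the phenyl member has the lower barrier.

In the zero-point-corrected energy the calculation gives 10.0 kcal/mol for the hydrogen member and 6.3 kcal/mol for the phenyl member, a gap of 3.7 kcal/mol with the phenyl member as the lower.

With the change of the kind of energy the hydrogen member's barrier moves by +1.2 kcal/mol and the phenyl member's by +0.9 kcal/mol: the gap (the phenyl member's barrier less the hydrogen member's) goes from -3.4 kcal/mol to -3.7 kcal/mol and so moves by 0.3 kcal/mol.

For the 136 pairs counted in this class, which 153 reactions make up, by size, the median move is 0.9 kcal/mol for a barrier and 0.2 kcal/mol for a gap, and eight gaps of ten move by 0.4 kcal/mol or less; counted over the 99 pairs whose gap is called in electronic energy: the same order in the zero-point-corrected energy in 94, the other order in none, too close to call in 5; the count holds this pair too.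

If a further pair of this class is in question, take the gap in electronic energy as the estimate of the gap in the zero-point-corrected energy, usually to within 0.4 kcal/mol; against a gap's 0.2 kcal/mol, a barrier's own median move is 0.9 kcal/mol: twice as much or more; these numbers leave aside how near the harmonic treatment comes to the truth.

With 0.3 kcal/mol, the move of this pair's gap lies within the 0.4 kcal/mol that eight of ten keep; and the order stands: the lower barrier is the phenyl member's in electronic energy and in the zero-point-corrected energy.

How often such an estimate holds was counted on some computed cases of the class; for further cases it may hold less often.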